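`CC(=O)[C:6](C)=[N+:9]=[N-:7].CN(C)C(=O)[C:4]#[N:3]`

Do you see where C6-C4 and N7-N3 have to be made, and whether anything has to be broken? Look at the labels in this reaction: `CC(=O)[C:6](C)=[N+:9]=[N-:7].CN(C)C(=O)[C:4]#[N:3]>>CC(=O)[C@:6]1(C)[N:9]=[N:7][N:3]=[C:4]1C(=O)N(C)C`. As drawn, from left to right, this step is a 1,3-dipolar cycloaddition of a diazo compound to a nitrile.

What is the left-hand molecule? It is the diazo compound, with C6 joined to N9 by a double bond and N9 joined to N7 by a double bond. N9 bears a formal plus charge and N7 a formal minus charge. Beyond N9, C6 bears a methyl group and an acetyl group, and it has no hydrogen. And the right-hand molecule? It is a dimethylamide whose carbonyl carbon bears a cyano group. C4 is the cyano carbon, joined to that carbonyl carbon on one side and to N3 by a triple bond on the other. N3 is the terminal nitrogen, with no further group on it.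

Now, which atoms pair up? C6 of the diazo compound pairs with C4 of the nitrile, and the new C6-C4 bond forms. At the other end of the diazo chain, N7 pairs with N3, and the new N7-N3 bond forms. No bond between labelled atoms breaks outright. What becomes of the multiple bonds? C6-N9 drops to a single bond. C4-N3 drops to a double bond. Between N9 and N7 a double bond is drawn on both sides of the arrow, and the two formal charges are gone from the drawing.

What is new in the product? A ring closes through C6, N9, N7, N3 and C4, with its three nitrogens in a row. C6 is now a saturated carbon with four different neighbours, namely the methyl group, the acetyl group, N9 and C4, and the drawing gives it a defined configuration. C4 bears the dimethylamide group.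

Counted from the separated molecules; in this class two molecules meet at the saddle point; all at B3LYP-D3(BJ)/def2-SVP, geometries and harmonic frequencies too, as ideal gases at 298.15 K and 1 atm each. From electronic to Gibbs free energy a barrier adds three changes: zero-point energy, thermal enthalpy, and entropy times minus the temperature. A correction of +15.0 kcal/mol leads from 14.7 kcal/mol in electronic energy to 29.7 kcal/mol in free energy. Two molecules become one unit at the saddle point, so free motion turns into vibration: the entropy term alone comes to +14.6 kcal/mol. 47 reactions counted for the class: a median correction of +13.9 kcal/mol, four in five between +12.7 kcal/mol and +14.6 kcal/mol; here it lies over that range. What to try on a further reaction of the class: add 13.9 kcal/mol, allow a margin of 1.2 kcal/mol; at least four cases in five stayed inside that. For this reaction the sum is 28.6 kcal/mol, the computed barrier 29.7 kcal/mol: a gap of 1.1 kcal/mol, inside the margin; the margin is the longer of that range's two sides from the median, so a reaction beyond the end nearer the median can still lie inside it.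

How often such an estimate holds was counted on some computed cases of the class; for further cases it may hold less often.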